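Let me look at what is drawn. The six-membered ring of `C[c:2]1[n:1][cH:3][cH:5][n:11][n:8]1` is a triazine. A methyl group sits on C2, between N1 and N8. C5 carries a hydrogen and stands next to N11 and C3. In `[CH2:9]=[C:6](C)CC` the alkene carbon C6 bears a methyl group and an ethyl group, and C9 is a methylene end. The product `CC[C@:6]1(C)[CH2:9][C@H:5]2[CH:3]=[N:1][C@:2]1(C)[N:8]=[N:11]2` tells me what has to happen. Two bonds form: C2-C6 and C5-C9. C6-C9 drops to a single bond. N8-N11 rises to a double bond, and so does N1-C3. C2 and C5 end up as bridgeheads, linked by three bridges of two atoms each: N1 and C3, N8 and N11, C6 and C9.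

I commit to one set of structures. The saddle point and the minima on both sides were optimised at B3LYP-D3(BJ)/def2-SVP, and each other level I use is a single point on those geometries. Now my questions. How high is the saddle point at the geometry's own level? What does the reaction energy come to there? How far do both numbers differ at the other levels?

What follows is electronic energy at B3LYP-D3(BJ)/def2-SVP in the gas phase wherever nothing else is named, with each barrier counted from the separated molecules. In the calculation the saddle point has a barrier in electronic energy above the separated molecules at B3LYP-D3(BJ)/def2-SVP in the gas phase that comes to 18.4 kcal/mol. Between the two sides stands a -10.5 kcal/mol reaction energy in electronic energy between the separate, relaxed molecules of the two sides at B3LYP-D3(BJ)/def2-SVP in the gas phase.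

Next I take the dispersion term off and keep the basis set. There I get a barrier in electronic energy above the separated molecules at B3LYP/def2-SVP//B3LYP-D3(BJ)/def2-SVP in the gas phase that comes to 30.1 kcal/mol. The two sides now show a 1.3 kcal/mol reaction energy in electronic energy between the separate, relaxed molecules of the two sides at B3LYP/def2-SVP//B3LYP-D3(BJ)/def2-SVP in the gas phase. At B3LYP-D3(BJ)/def2-SVP, in electronic energy, the D3(BJ) dispersion term lowers the barrier, counted from the separated molecules, by 11.7 kcal/mol.

Now I switch to ωB97X-D/def2-SVP. That single point gives a barrier in electronic energy above the separated molecules at ωB97X-D/def2-SVP//B3LYP-D3(BJ)/def2-SVP in the gas phase that comes to 20.8 kcal/mol. For the two sides I read a -16.5 kcal/mol reaction energy in electronic energy between the separate, relaxed molecules of the two sides at ωB97X-D/def2-SVP//B3LYP-D3(BJ)/def2-SVP in the gas phase. Going from B3LYP-D3(BJ)/def2-SVP to ωB97X-D/def2-SVP//B3LYP-D3(BJ)/def2-SVP, in electronic energy in the gas phase, raises the barrier, counted from the separated molecules, by 2.4 kcal/mol.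

Then the basis set changes, and ωB97X-D/6-311+G(d,p) is my next stop. Here I find a barrier in electronic energy above the separated molecules at ωB97X-D/6-311+G(d,p)//B3LYP-D3(BJ)/def2-SVP in the gas phase that comes to 21.9 kcal/mol. The two sides stand at a -14.6 kcal/mol reaction energy in electronic energy between the separate, relaxed molecules of the two sides at ωB97X-D/6-311+G(d,p)//B3LYP-D3(BJ)/def2-SVP in the gas phase. Going from B3LYP-D3(BJ)/def2-SVP to ωB97X-D/6-311+G(d,p)//B3LYP-D3(BJ)/def2-SVP, in electronic energy in the gas phase, raises the barrier, counted from the separated molecules, by 3.5 kcal/mol.

One basis set remains. With it the saddle point has a barrier in electronic energy above the separated molecules at ωB97X-D/def2-TZVP//B3LYP-D3(BJ)/def2-SVP in the gas phase that comes to 24.6 kcal/mol. The two sides come with a -11.4 kcal/mol reaction energy in electronic energy between the separate, relaxed molecules of the two sides at ωB97X-D/def2-TZVP//B3LYP-D3(BJ)/def2-SVP in the gas phase. Going from B3LYP-D3(BJ)/def2-SVP to ωB97X-D/def2-TZVP//B3LYP-D3(BJ)/def2-SVP, in electronic energy in the gas phase, raises the barrier, counted from the separated molecules, by 6.3 kcal/mol.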